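The step as drawn is `[CH:9](CN(c1[c:5]c(OC)c(cc1)C)C(=O)Nc1cc(cc(C(F)(F)F)c1)C(F)(F)F)=[CH2:8]>>N1(c2ccc(c([c:5]2[CH2:8][CH:9]C1)OC)C)C(Nc1cc(cc(C(F)(F)F)c1)C(F)(F)F)=O`. In the reactant, the radical carbon C5 is a position of the benzene ring that carries the unpaired electron and no substituent of its own. Both of its ring neighbours bear a group: one carries a methoxy group, the other a nitrogen. That nitrogen holds the allyl group and a carbonyl group, and the carbonyl carbon is bound to a second nitrogen, which bears an aryl ring with two trifluoromethyl groups. On the allyl group, C8 is the methylene end, with two hydrogens and no substituent, while C9 bears one hydrogen and the methylene group attached to the nitrogen.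

What happens here is a closure of a six-membered ring by an aryl radical at an allyl group. C8-C5 forms, C8-C9 falls to a single bond, and the product is drawn with its radical centre on C9.

How close do C5 and C8 stand at the transition state, and how long is C8-C9 there? The optimised transition state has C8-C5 of length 2.27 Å at the saddle point and a C8-C9 distance of 1.35 Å in the transition structure. For comparison, the drawn double bond has a C8-C9 separation of 1.32 Å at the start of the path, and its counterpart on the other side of the step has a C8-C9 length of 1.49 Å at the path's product end. The bond between C8 and C5 shows a C8-C5 distance of 1.51 Å at the product end.

How large is the barrier, and what reaction energy goes with it? Throughout, counting starts at the minimum on the reactant side, with gas-phase electronic energy. The origin of the energies and geometries is a neural network potential, OrbMol v2. The calculation places the step at a barrier of 5.2 kcal/mol. Beside it stands a reaction energy of -35.7 kcal/mol, between the path's two minima. The path was traced from a single initial conformer. The potential was trained to match ωB97M-V with def2-TZVPD.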